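`CO[B:7](OC)[CH2:4]/[CH:8]=[CH:1]/[N+](=O)[O-]`

B7 carries two methoxy groups and sits on C4, a methylene carbon. C4 is joined to C8, C8 is double-bonded to C1, and C1 bears the nitro group. The step as drawn is `CO[B:7](OC)[CH2:4]/[CH:8]=[CH:1]/[N+](=O)[O-]>>CO[B:7](OC)[C@@H:1]([N+](=O)[O-])[CH:8]=[CH2:4]`. B7-C1 forms and B7-C4 breaks, while C4-C8 rises to a double bond and C8-C1 drops to a single bond. The step drawn here, read from left to right, is a 1,3-borotropic shift of an allylboron compound.

The forecaster reasoned that lone pairs on the two methoxy groups would make boron less willing to bridge C4 and C1 and would push the barrier up. The forecaster reasoned that the nitro group should place the negative end of the polarised alkene on C1. The forecaster judged that this polarisation would help the new bond to boron and partly offset the methoxy effect. The forecaster argued that losing the conjugation between the nitro group and the double bond should put the product above the reactant.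

Now for the energies. Barriers are counted from the reactant at its lowest located minimum; unless something else is named they are given in electronic energy, in the gas phase, at ωB97M-V/def2-TZVP//B3LYP-D3(BJ)/def2-SVP. For this shift of boron, the calculation arrives at a barrier of 39.3 kcal/mol in electronic energy above the reactant at its lowest located minimum at ωB97M-V/def2-TZVP//B3LYP-D3(BJ)/def2-SVP in the gas phase. The blind forecast of 28.0 kcal/mol for the barrier in electronic energy above the reactant at its lowest located minimum at ωB97M-V/def2-TZVP//B3LYP-D3(BJ)/def2-SVP in the gas phase came out 11.3 kcal/mol too low.

The next question is what the vibrations do to that climb. With zero-point energy the step shows a barrier of 38.3 kcal/mol in electronic energy with zero-point energy above the reactant at its lowest located minimum at ωB97M-V/def2-TZVP//B3LYP-D3(BJ)/def2-SVP in the gas phase. Enthalpy gives a barrier of 37.8 kcal/mol in enthalpy above the reactant at its lowest located minimum at ωB97M-V/def2-TZVP//B3LYP-D3(BJ)/def2-SVP in the gas phase. Harmonic free energy gives a barrier of 41.0 kcal/mol in free energy (harmonic, 1 atm) above the reactant at its lowest located minimum at ωB97M-V/def2-TZVP//B3LYP-D3(BJ)/def2-SVP in the gas phase. Changing the standard state brings a barrier of 41.0 kcal/mol in free energy (harmonic, 1 M) above the reactant at its lowest located minimum at ωB97M-V/def2-TZVP//B3LYP-D3(BJ)/def2-SVP in the gas phase.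

In the treatment of low modes after Grimme, the entropy of each vibration lies between that of a harmonic oscillator and that of a free rotor, the softer vibrations sitting closer to the rotor, while zero-point energy and enthalpy stay harmonic. That treatment gives a barrier of 39.7 kcal/mol in free energy (low modes after Grimme, 1 atm) above the reactant at its lowest located minimum at ωB97M-V/def2-TZVP//B3LYP-D3(BJ)/def2-SVP in the gas phase. With the other standard state the step has a barrier of 39.7 kcal/mol in free energy (low modes after Grimme, 1 M) above the reactant at its lowest located minimum at ωB97M-V/def2-TZVP//B3LYP-D3(BJ)/def2-SVP in the gas phase.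

Now the geometries stay put and the method changes: with the saddle point and the minima on both sides kept as optimised at B3LYP-D3(BJ)/def2-SVP, the barrier in electronic energy above the reactant at its lowest located minimum in the gas phase comes to 39.1 kcal/mol at B3LYP-D3(BJ)/def2-SVP, 36.1 kcal/mol at M06-2X/6-31G(d), 37.2 kcal/mol at M06-2X/def2-TZVP, 37.5 kcal/mol at PBE0-D3(BJ)/def2-TZVP and 39.3 kcal/mol at ωB97M-V/def2-TZVP. Counted as shifts, set against B3LYP-D3(BJ)/def2-SVP, M06-2X/6-31G(d)//B3LYP-D3(BJ)/def2-SVP lowers the barrier, counted from the reactant at its lowest located minimum, by 3.0 kcal/mol, both in electronic energy in the gas phase. In the same way, set against B3LYP-D3(BJ)/def2-SVP, M06-2X/def2-TZVP//B3LYP-D3(BJ)/def2-SVP lowers the barrier, counted from the reactant at its lowest located minimum, by 1.9 kcal/mol, both in electronic energy in the gas phase. Likewise, set against B3LYP-D3(BJ)/def2-SVP, PBE0-D3(BJ)/def2-TZVP//B3LYP-D3(BJ)/def2-SVP lowers the barrier, counted from the reactant at its lowest located minimum, by 1.6 kcal/mol, both in electronic energy in the gas phase.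

Continuum solvent comes last, and going from the gas phase to a conductor-like polarizable continuum model of acetonitrile at B3LYP-D3(BJ)/def2-SVP, in electronic energy, moves the barrier, counted from the reactant at its lowest located minimum, by 0.3 kcal/mol, which counts as about the same. Next, going from the gas phase to the SMD (solvation model based on density) continuum model of acetonitrile at B3LYP-D3(BJ)/def2-SVP, in electronic energy, moves the barrier, counted from the reactant at its lowest located minimum, by 0.0 kcal/mol, which counts as about the same. Then going from the gas phase to a conductor-like polarizable continuum model of toluene at B3LYP-D3(BJ)/def2-SVP, in electronic energy, moves the barrier, counted from the reactant at its lowest located minimum, by 0.2 kcal/mol, which counts as about the same. Finally, going from the gas phase to the SMD (solvation model based on density) continuum model of toluene at B3LYP-D3(BJ)/def2-SVP, in electronic energy, moves the barrier, counted from the reactant at its lowest located minimum, by 0.5 kcal/mol, which counts as about the same.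

That leaves where the step leads. The step has a reaction energy in electronic energy between the minima at the two ends of the path at ωB97M-V/def2-TZVP//B3LYP-D3(BJ)/def2-SVP in the gas phase that comes to 6.3 kcal/mol. The same path has a reaction energy in electronic energy between the minima at the two ends of the path at B3LYP-D3(BJ)/def2-SVP in the gas phase that comes to 5.4 kcal/mol. The step also has a reaction energy in electronic energy between the separate, relaxed molecules of the two sides at ωB97M-V/def2-TZVP//B3LYP-D3(BJ)/def2-SVP in the gas phase that comes to 2.2 kcal/mol. The blind forecast of 5.0 kcal/mol for the reaction energy in electronic energy between the separate, relaxed molecules of the two sides at ωB97M-V/def2-TZVP//B3LYP-D3(BJ)/def2-SVP in the gas phase came out 2.8 kcal/mol too high.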